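`C[CH:10]=[CH2:15].O[N:13]=[N+:12]=[N-:8]>>C[CH:10]1[N:8]=[N:12][N:13](O)[CH2:15]1` is the first reaction, and its five labelled atoms are spread over two molecules. In propene, `C[CH:10]=[CH2:15]`, C10 is the inner alkene carbon, which bears the methyl group and one hydrogen. C15 is the terminal methylene carbon joined to it by the double bond. In the hydroxy-substituted azide, `O[N:13]=[N+:12]=[N-:8]`, N13 is the nitrogen that bears the hydroxyl group. N12 is the central nitrogen, with a formal positive charge and a double bond to each neighbour. N8 is the terminal nitrogen, with a formal negative charge.

`C[C:9]1([N:11]=[C:7]=O)[O:1][C:5]1(O)[NH2:2]>>C/[C:9](=[N:11]/[C:7](=O)[NH2:2])[C:5](O)=[O:1]` is the second reaction, and its six labelled atoms all belong to one molecule. C9, O1 and C5 make up a three-membered ring, an epoxide. C9 bears a methyl group and, through N11, an isocyanate group, in which N11 is doubly bonded to C7 and C7 to an unlabelled oxygen. C5 bears a hydroxyl group and the amino nitrogen N2.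

In the reaction of propene with the azide, C10-N8 forms and C15-N13 forms. C10-C15 drops to a single bond, and N13-N12 drops to a single bond. The double bond between N8 and N12 is drawn on either side of the arrow. The product `C[CH:10]1[N:8]=[N:12][N:13](O)[CH2:15]1` holds a five-membered ring that the starting molecules did not have. Its members are C10, N8, N12, N13 and C15. The methyl group is still on C10, the hydroxyl group is still on N13, and the formal charges of the azide are gone. No bond of either molecule breaks. At the transition state the reacting atoms form a ring of five atoms.

In the epoxide, C7-N2 forms, while C9-O1 breaks and C5-N2 breaks. The amino group leaves C5 and ends on the isocyanate carbon C7. C7-N11 drops to a single bond, C9-N11 rises to a double bond, and C5-O1 rises to a double bond. The product `C/[C:9](=[N:11]/[C:7](=O)[NH2:2])[C:5](O)=[O:1]` is an open chain, and the three-membered ring is gone. C5, with O1 and its hydroxyl group, is now the carbon of a carboxylic acid group. C9 and N11 are the two ends of an imine. C7 carries its carbonyl oxygen and the amino nitrogen N2. The carbon-carbon bond between the two former ring carbons is kept. At the transition state the reacting atoms form a ring of six atoms.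

Read off the drawings, the two cases have some things in common. In each, a new carbon-nitrogen bond is made to a unit with two cumulated double bonds, the azide in the first reaction and the isocyanate group in the second. In each, that unit gives up one of its double bonds. In each, a methyl group and a hydroxyl group are carried along unchanged.

They differ in much else. The first reaction makes two bonds, breaks none and closes a ring. The second makes one bond, breaks two and opens a ring. The first reaction starts from formal charges that its product lacks, while the second is drawn without formal charges throughout. The labelled atoms of the first reaction are carbon and nitrogen, and those of the second include an oxygen as well. Of the features by which such pairs are sorted, two molecules go into the first reaction, one into the second reaction; in neither is a hydrogen among the atoms whose bonds form or break.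

How high is each barrier, and what does each kind of energy make of it? The level is ωB97M-V/def2-TZVP on geometries from B3LYP-D3(BJ)/def2-SVP in the gas phase throughout; the first reaction's barriers are counted from the separated molecules, the second's from the minimum at the reactant end of the path. Zero-point and thermal terms come from the frequencies at B3LYP-D3(BJ)/def2-SVP, at 298.15 K. The barrier of the first reaction, kind by kind, in kcal/mol: 15.4 (electronic energy), 17.1 (with zero-point energy), 16.1 (enthalpy), 29.2 (free energy, harmonic, 1 atm), 27.5 (free energy, low modes after Grimme, 1 M). The second reaction's barrier in kcal/mol: electronic energy 16.3; with zero-point energy 15.8; enthalpy 15.4; free energy (harmonic, 1 atm) 16.3; free energy (low modes after Grimme, 1 M) 16.1.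

Which way does the zero-point energy move each barrier? In the calculation, zero-point energy shifts the second reaction's barrier by -0.5 kcal/mol and the first reaction's by +1.7 kcal/mol; 2.2 kcal/mol lies between the two steps, and the lower one is the second reaction's. Among the steps from one kind of energy to the next, in both reactions the step that moves the barrier most is the entropy term: +13.1 kcal/mol in the first, +0.9 kcal/mol in the second. Set side by side, from enthalpy to free energy (harmonic, 1 atm) the first reaction's barrier shifts by +13.1 kcal/mol and the second reaction's by +0.9 kcal/mol; 12.2 kcal/mol lies between the two steps, and the higher one is the first reaction's. The last kind of energy also brings a change of standard state. Moving the standard state from 1 atm to 1 M lowers the free-energy barrier by 1.9 kcal/mol at 298.15 K (RT ln 24.46) where two molecules become one saddle point, as in the first reaction, and leaves it as it is where one species goes in, as in the second reaction. Where do the two barriers stand relative to each other at the two ends of the sequence? The computed result is that the two barriers, within 1.0 kcal/mol of each other in electronic energy, lie 11.4 kcal/mol apart in free energy (low modes after Grimme, 1 M), the first reaction's the higher. Is this pair alone in that respect? The step from enthalpy to free energy is the higher for the reaction from two molecules, as in 100 of 100 pairs of this kind. Two molecules that move and turn freely become one structure at the saddle point; motions of whole molecules become vibrations, entropy is lost, and at 298.15 K that loss raises the free-energy barrier.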